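`COC(=O)[N-:8][N+:6](C)=[CH2:2].CC(=O)[C:3](C)=[CH2:9]>>COC(=O)[N:8]1[N:6](C)[CH2:2][C@:3](C)(C(C)=O)[CH2:9]1`

`COC(=O)[N-:8][N+:6](C)=[CH2:2].C[C:3](C=O)=[CH2:9]>>COC(=O)[N:8]1[N:6](C)[CH2:2][C@:3](C)(C=O)[CH2:9]1`

The two reactions shown share their class: either one, taken from left to right as drawn, is a 1,3-dipolar cycloaddition of an azomethine imine to an alkene.

One thing separates the two drawings: the acetyl member has an acetyl group on C3, and the formyl member has a formyl group there. Swap the methyl on that carbonyl carbon for a hydrogen and one alkene becomes the other. On the left-hand side of each reaction stands the same azomethine imine: the methylene carbon C2 is double-bonded to the positively charged N6, which carries a methyl group and is joined to the negatively charged N8, and N8 carries a methoxycarbonyl group. Beside it stands the alkene, with C3 double-bonded to the methylene carbon C9 and with a methyl group and the varied group on C3. On the right-hand side stands one molecule, a saturated five-membered ring of N8, N6, C2, C3 and C9. Two bonds form, C2-C3 and N8-C9, and they close the ring. C2-N6 drops to a single bond, C3-C9 drops to a single bond, and the charges on N6 and N8 are gone. The varied group sits directly on C3, an atom whose bonds change: on the left-hand side on a carbon of the alkene, on the right-hand side on a ring carbon with four carbon neighbours.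

One definition serves both members: right-hand side less left-hand side, taken between the separate, relaxed molecules of the two sides; the same structures, those optimised at B3LYP-D3(BJ)/def2-SVP, are used at both levels; a difference of 1.0 kcal/mol or less is too close to call; above that, the lower reaction energy is the more negative or less positive one; the reaction energies compared are electronic ones, for the gas phase.

Taken at B3LYP-D3(BJ)/def2-SVP, the reaction energy is -43.1 kcal/mol in the acetyl member's case and -44.1 kcal/mol in the formyl member's, 1.0 kcal/mol from each other: no lower member is named.

At B3LYP-D3(BJ)/def2-TZVP, -33.5 kcal/mol is computed as the reaction energy of the acetyl member, -35.2 kcal/mol as that of the formyl member, so that the formyl member lies 1.7 kcal/mol lower.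

The difference, the formyl member's reaction energy less the acetyl member's, is itself a reaction energy: that of a formal exchange, the formyl member's reaction run forwards and the acetyl member's run backwards.

The acetyl member's reaction energy shifts by +9.6 kcal/mol between B3LYP-D3(BJ)/def2-SVP and B3LYP-D3(BJ)/def2-TZVP; the formyl member's shifts by +8.9 kcal/mol; the difference between the two changes by 0.7 kcal/mol, from -1.0 kcal/mol to -1.7 kcal/mol.

From 146 reactions of this class 113 pairs were formed and counted: 0.5 kcal/mol is the median size of a difference's change, 8.8 kcal/mol that of a reaction energy's shift; in eight pairs out of ten the change is 0.9 kcal/mol or less; a lower member can be named at B3LYP-D3(BJ)/def2-SVP in 82 pairs: at B3LYP-D3(BJ)/def2-TZVP the same member is lower in 74, the other in none, and the call is too close in 8; this pair is one of the pairs counted for the class.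

Given a further pair from this class, take the difference as it stands at B3LYP-D3(BJ)/def2-SVP and use that value at B3LYP-D3(BJ)/def2-TZVP: eight pairs out of ten stay within 0.9 kcal/mol; of the 82 ranked pairs the ranking survives in 74; single reaction energies are shifted at least twice as much, 8.8 kcal/mol against 0.5 kcal/mol in the median; the 0.9 kcal/mol reflects how the differences scatter, not how accurate either level is.

In this pair the difference changes by 0.7 kcal/mol, within the rule's 0.9 kcal/mol; the call is too close at B3LYP-D3(BJ)/def2-SVP; at B3LYP-D3(BJ)/def2-TZVP the lower reaction energy belongs to the formyl member.

How often such an estimate holds was counted on some computed cases of the class; for further cases it may hold less often.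

B3LYP-D3(BJ)/def2-TZVP puts the reaction energies too high: on the same geometries ωB97M-V/def2-TZVP gives -44.9 kcal/mol for the acetyl member and -47.0 kcal/mol for the formyl member.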